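Which bonds change between which atoms in the step `c1ccc([N+:2](=[NH:1])[NH-:3])cc1.C[C:9]#[C:7]C>>C[C:9]1=[C:7](C)[NH:3][N:2](c2ccccc2)[NH:1]1`, and what barrier does the calculation give for it? Two bonds have to be made, N1-C9 and N3-C7. Among the drawn bonds, none has to be broken outright. As drawn, from left to right, this step is a 1,3-dipolar cycloaddition of an azimine to an alkyne. The azimine is a chain of three nitrogen atoms, N1, N2 and N3. The central atom N2 carries a phenyl ring and the formal positive charge. N1 is a terminal nitrogen with one hydrogen, joined to N2 by a double bond. N3 is the other terminal nitrogen, also with one hydrogen, joined to N2 by a single bond, and it carries the formal negative charge. The alkyne has four carbon atoms in a row: C9 and C7 are the two inner ones, joined by the triple bond, and each bears one methyl group. The two ends of that triple bond carry the same group, while the two ends of the nitrogen chain differ as drawn in bond order and charge. N1 bonds to C9 and N3 bonds to C7, so each terminal nitrogen takes one alkyne carbon. At the saddle point the reacting atoms N1, N2, N3, C7 and C9 form a ring of five atoms. In the same step N1-N2 drops to a single bond and C9-C7 drops to a double bond, while N2-N3 is drawn as a single bond on both sides of the arrow. The product has a new ring of five atoms, three nitrogens and two carbons, with the phenyl ring on N2, one hydrogen on each of N1 and N3, one methyl group on each of C9 and C7, and no formal charges. Both barriers are electronic energies in the gas phase, counted from the separated molecules, on geometries from B3LYP-D3(BJ)/def2-SVP. The barrier of this step: 19.3 kcal/mol at B3LYP-D3(BJ)/def2-SVP; 21.9 kcal/mol at B3LYP-D3(BJ)/def2-TZVP; the move, +2.6 kcal/mol. Its class, 255 steps computed alike, has a median of +5.2 kcal/mol for that change, with eight of ten from +3.7 kcal/mol to +6.3 kcal/mol: this step lies under the lower end of that span. What to allow for on a next step of this class computed alike: 1.5 kcal/mol around the barrier at B3LYP-D3(BJ)/def2-SVP with the class's median added, as in eight of ten or more of these steps. For this step the sum is 24.5 kcal/mol and the barrier at B3LYP-D3(BJ)/def2-TZVP 21.9 kcal/mol: 2.6 kcal/mol apart, outside the allowance.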